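On the reactant side of `CN(C)C(=O)[C@H:9]([O:2][C:3](C)=[O:8])[CH3:4]>>C[C:3]([OH:8])=[O:2].CN(C)C(=O)[CH:9]=[CH2:4]`, C9 bears the ester oxygen O2 and a dimethylamide carbonyl group, and the neighbouring carbon C4 is a methyl group that holds H4, one of its three hydrogens. The step drawn here, read from left to right, is an ester pyrolysis (syn elimination of an acid from a carboxylic or carbonic ester). The reactant is the acetate ester of the dimethylamide of lactic acid: O2 joins C9 to the acetyl carbon C3, whose carbonyl oxygen is O8. C9 is a stereocentre as drawn. The product side has two separate molecules, acetic acid `C[C:3](=[O:2])[OH:8]` and the dimethylamide of acrylic acid `[CH2:4]=[CH:9]C(=O)N(C)C`. Two bonds are gone, H4-C4 and C9-O2, and one is new, H4-O8. C4-C9 rises to a double bond, which gives the amide an alkene with C4 as its methylene end; C9 is no stereocentre in that alkene. O2-C3 rises to a double bond and C3-O8 drops to a single bond. O8, the carbonyl oxygen of the ester, is the hydroxyl oxygen of the acid, and O2 is the carbonyl oxygen of the acid. At the transition state the reacting atoms form a ring of six atoms. The amide carbonyl group on C9 is s-cis there: its oxygen stands on the same side of its bond to C9 as the forming double bond C4-C9. The class is one in which one molecule becomes two; energies, geometries and harmonic frequencies alike come from B3LYP-D3(BJ)/def2-SVP, gas phase; a reaction energy here is the product side's energy less the reactant side's, taken between the separate, relaxed molecules of the two sides; each species counts as an ideal gas at 1 atm, 298.15 K. This step has an electronic reaction energy of 21.1 kcal/mol; in free energy it stands at 5.6 kcal/mol: a correction of -15.5 kcal/mol. -13.3 kcal/mol is the entropy term by itself: splitting one molecule into two trades vibration for translation and rotation; the rest of the correction, -2.2 kcal/mol, is zero-point energy and thermal enthalpy. Whatever the class, over 8,144 computed steps in which one molecule becomes two, the largest with 24 non-hydrogen atoms, the correction has a median of -15.1 kcal/mol, and four in five lie between -17.1 kcal/mol and -13.3 kcal/mol; so a step of no known class is estimated by its electronic reaction energy less 15.1 kcal/mol, with 2.0 kcal/mol as the margin. The margin is too narrow for some kinds of splitting, though, which take off about 18 kcal/mol. The 226 steps counted for this class have their median correction at -14.9 kcal/mol, and four in five of the corrections lie between -15.9 kcal/mol and -14.0 kcal/mol; this step lies inside that range. With the class known, take 14.9 kcal/mol off a further step's electronic reaction energy to get the one in free energy, with a margin of 1.0 kcal/mol, that range's farthest reach from its median; the margins told here describe the correction's spread, not the reaction energy's accuracy. On this step, by the count of molecules alone, 21.1 kcal/mol less 15.1 kcal/mol gives 6.0 kcal/mol, 0.4 kcal/mol from the computed 5.6 kcal/mol: inside the count's margin of 2.0 kcal/mol. The class's rule, worked likewise: 21.1 kcal/mol less 14.9 kcal/mol gives 6.2 kcal/mol, 0.6 kcal/mol from the computed 5.6 kcal/mol, inside the class's margin of 1.0 kcal/mol; on this step the rule by the count of molecules is the closer of the two.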